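Which bonds change in `O=C[C:4]#[N+:5][S-:6].O=C(c1ccco1)[CH:9]=[CH2:7]>>O=C[C:4]1=[N:5][S:6][CH2:7][C@H:9]1C(=O)c1ccco1`, and how high is the barrier of this step?

Start with the groups on the reacting atoms. In `O=C[C:4]#[N+:5][S-:6]` an unbranched chain runs from a formyl group through C4 to N5 and S6. C4 carries the formyl group and is joined to N5 by a triple bond. N5 bears a formal positive charge, and S6, at the end of the chain, bears a formal negative charge. In `[CH2:7]=[CH:9]C(=O)c1ccco1` the two alkene carbons differ. C7 is a methylene end, with two hydrogens and C9 as its neighbours. C9 carries one hydrogen and the ketone carbonyl, and the other side of that carbonyl is joined to a furan ring at the ring carbon next to the ring oxygen.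

Each partner thus offers two ends: C4 and S6 on the one side, C9 and C7 on the other. The reaction as drawn pairs C4 with C9 and S6 with C7, so C4-C9 forms and S6-C7 forms in the same step. The drawn product `O=C[C:4]1=[N:5][S:6][CH2:7][C@H:9]1C(=O)c1ccco1` has a five-membered ring of C4, N5, S6, C7 and C9. C4-N5 drops to a double bond, and C9-C7 drops to a single bond. The formal charges on N5 and S6 are gone in this structure: N5 is bound doubly to C4 and singly to S6, and S6 links N5 to C7. C9 is a stereocentre here, bearing C4, C7, the ketone carbonyl and a hydrogen. The formyl group stays on C4 and the furan ketone stays on C9, on neighbouring ring carbons.

Energies are electronic, at B3LYP-D3(BJ)/def2-SVP; the barrier is counted from the complex of the two partners; each number in a solvent rests on single points at the gas-phase geometries and is set against the gas phase; 0.5 kcal/mol or less counts as about the same. For this step the calculation gives a barrier of 8.0 kcal/mol in the gas phase. In the conductor-like model acetonitrile lowers the barrier by 1.6 kcal/mol and toluene lowers it by 0.9 kcal/mol. The bonds of the furan ring and of the formyl group stay as drawn on both sides of the arrow. In SMD acetonitrile lowers the barrier by 1.1 kcal/mol and toluene leaves it unchanged to the tenth of a kcal/mol: the second counts as about the same as in the gas phase. Between the conductor-like model and SMD the barrier differs most for toluene: by 0.9 kcal/mol, SMD's being the higher. By charge is meant the IAO charge. The labelled atoms are C4, the carbon bearing the formyl group, N5 and S6, the nitrogen and sulfur beyond it, and C9 and C7, the two alkene carbons; at them C4-C9 and S6-C7 form, C4-N5 drops to a double bond and C9-C7 drops to a single bond. At the transition state the labelled atoms bear 0.23 e more charge, signs aside, than at the reactant end of the path. In every 100 steps computed alike whose labelled atoms bear over 0.10 e more charge, signs aside, at the transition state, acetonitrile in the conductor-like model lowers the barrier in 62, raises it in 17 and leaves it about the same in 21: this step belongs to the 62 with the lower barrier; in SMD acetonitrile lowers this step's barrier.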